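`O=[N+]([O-])/[CH:8]=[CH:9]/[CH:7]=[CH2:2].N#CCOC(=O)[CH:6]=[CH2:1]`

Six carbons make up the ring in which everything happens: C1, C2, C7, C9, C8 and C6. Four of them come from the nitro diene `O=[N+]([O-])/[CH:8]=[CH:9]/[CH:7]=[CH2:2]`, where C8 carries the nitro group and C2 is the free methylene end. The other two belong to the acrylate `N#CCOC(=O)[CH:6]=[CH2:1]`, where C6 carries the cyanomethyl ester group and C1 is its methylene end. C2-C1 forms and C8-C6 forms, and that closes the cyclohexene `N#CCOC(=O)[C@H:6]1[C@@H:8]([N+](=O)[O-])[CH:9]=[CH:7][CH2:2][CH2:1]1`. Inside the diene, C2-C7 drops to a single bond, C9-C8 drops to a single bond, and C7-C9 rises to a double bond. In the acrylate, C1-C6 drops to a single bond. The nitro group and the ester end up on neighbouring ring carbons. The saddle point has the diene s-cis and is the endo one.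

How high is the climb to that saddle point? And which number does a chemist mean by it, when one and the same structure can be quoted in several kinds of energy?

A convention comes before any number: the level is ωB97M-V/def2-TZVP//B3LYP-D3(BJ)/def2-SVP in the gas phase and the energies are given in electronic energy, unless something else is named; a barrier is counted from the separated molecules. On that footing the calculation finds a barrier in electronic energy above the separated molecules at ωB97M-V/def2-TZVP//B3LYP-D3(BJ)/def2-SVP in the gas phase that comes to 13.7 kcal/mol.

Now the thermal terms are put on, one layer at a time. For the vibrational ground level, going from electronic energy to electronic energy with zero-point energy at B3LYP-D3(BJ)/def2-SVP in the gas phase raises the barrier, counted from the separated molecules, by 2.1 kcal/mol. The next layer is heat content, where going from electronic energy to enthalpy at B3LYP-D3(BJ)/def2-SVP in the gas phase raises the barrier, counted from the separated molecules, by 1.1 kcal/mol. The quantity itself then stands as a barrier in enthalpy above the separated molecules at ωB97M-V/def2-TZVP//B3LYP-D3(BJ)/def2-SVP in the gas phase that comes to 14.8 kcal/mol.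

What does the step to free energy do for two molecules that become one? Computed with every vibration treated as harmonic, going from electronic energy to free energy (harmonic, 1 atm) at B3LYP-D3(BJ)/def2-SVP in the gas phase raises the barrier, counted from the separated molecules, by 16.1 kcal/mol. The result is a barrier in free energy (harmonic, 1 atm) above the separated molecules at ωB97M-V/def2-TZVP//B3LYP-D3(BJ)/def2-SVP in the gas phase that comes to 29.8 kcal/mol.

Changing the standard state while keeping the harmonic treatment leads to a barrier in free energy (harmonic, 1 M) above the separated molecules at ωB97M-V/def2-TZVP//B3LYP-D3(BJ)/def2-SVP in the gas phase that comes to 27.9 kcal/mol.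

One refinement remains, and it concerns the softest vibrations. In the treatment after Grimme, the entropy of each vibration is placed between that of a harmonic oscillator and that of a free rotor, closer to the rotor the softer the vibration is, while zero-point energy and enthalpy stay harmonic. With that correction the optimised saddle point has a barrier in free energy (low modes after Grimme, 1 M) above the separated molecules at ωB97M-V/def2-TZVP//B3LYP-D3(BJ)/def2-SVP in the gas phase that comes to 28.5 kcal/mol, and at the other standard state it has a barrier in free energy (low modes after Grimme, 1 atm) above the separated molecules at ωB97M-V/def2-TZVP//B3LYP-D3(BJ)/def2-SVP in the gas phase that comes to 30.4 kcal/mol.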